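`C[C:4]([CH:5]=[CH2:2])=[CH2:7].N#C[C:6]#[CH:8]>>C[C:4]1=[CH:5][CH2:2][C:6](C#N)=[CH:8][CH2:7]1`

`COc1ccc([C:4]([CH:5]=[CH2:2])=[CH2:7])cc1.N#C[C:6]#[CH:8]>>COc1ccc([C:4]2=[CH:5][CH2:2][C:6](C#N)=[CH:8][CH2:7]2)cc1`

As drawn, from left to right, either reaction is a Diels-Alder reaction with an alkyne as the dienophile.

One change separates the two structures: the group on C4 of the diene is a methyl group in the methyl member and a 4-methoxyphenyl group in the 4-methoxyphenyl member. The rest of the drawing is shared. The diene of the methyl member is isoprene, a chain of four carbons in the order C7, C4, C5, C2, with double bonds at C4-C7 and C2-C5 and a single bond at C4-C5. The 4-methoxyphenyl member has that same chain, and the benzene ring on C4 carries its methoxy group on the ring carbon opposite the point of attachment. The partner in each reaction is one alkyne: C6 carries a cyano group and C8 carries a hydrogen.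

For both members, two bonds form, C2-C6 and C7-C8, joining the ends of the diene to the alkyne carbons. No pair of bonded atoms comes apart. C4-C7 and C2-C5 each drop to a single bond, C4-C5 rises to a double bond, and C6-C8, triple in the alkyne, is double in the product.

Position of the varied group: C4 is in neither new bond, but it is bonded directly to C7, which is in one. Each product has a ring of six atoms, in the order C2, C5, C4, C7, C8, C6, with methylene carbons at C2 and C7, the cyano group on C6 and the varied group on C4.

Each structure is the one optimised at B3LYP-D3(BJ)/def2-SVP, whatever the level of its energy; at 1.0 kcal/mol or less a gap counts as too close to call; for either member a barrier is the height above the separated molecules; every barrier below is an electronic energy in the gas phase.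

At M06-2X/def2-TZVP the calculation gives 19.3 kcal/mol for the methyl member and 17.0 kcal/mol for the 4-methoxyphenyl member, a gap of 2.3 kcal/mol with the 4-methoxyphenyl member as the lower.

At ωB97M-V/def2-TZVP the barrier is 19.9 kcal/mol for the methyl member and 17.9 kcal/mol for the 4-methoxyphenyl member: the two lie 2.0 kcal/mol apart, and the 4-methoxyphenyl member has the lower barrier.

Set against M06-2X/def2-TZVP, ωB97M-V/def2-TZVP moves the methyl member's barrier by +0.6 kcal/mol and the 4-methoxyphenyl member's by +0.9 kcal/mol; taken as the 4-methoxyphenyl member's barrier less the methyl member's, the gap is -2.3 kcal/mol at M06-2X/def2-TZVP and -2.0 kcal/mol at ωB97M-V/def2-TZVP, a move of 0.3 kcal/mol.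

Taking the counted pairs of the class together, 248 pairs of 278 reactions, the median size of a barrier's move is 0.4 kcal/mol, that of a gap's move 0.2 kcal/mol; 0.4 kcal/mol or less is the move of eight gaps in ten; of the 150 pairs with a called gap at M06-2X/def2-TZVP the order is the same at ωB97M-V/def2-TZVP for 142, the other way round for none and too close to call for 8; this pair is among those counted.

Should a further pair of this class come up, the gap at M06-2X/def2-TZVP stands for the gap at ωB97M-V/def2-TZVP, give or take 0.4 kcal/mol in eight cases of ten; a single barrier is another matter: its median move, 0.4 kcal/mol, is at least twice the gap's, 0.2 kcal/mol; these numbers leave aside how near either level comes to the truth.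

With 0.3 kcal/mol, the move of this pair's gap lies within the allowance of 0.4 kcal/mol; and the order stands: the lower barrier is the 4-methoxyphenyl member's at M06-2X/def2-TZVP and at ωB97M-V/def2-TZVP.

How often such an estimate holds was counted on some computed cases of the class; for further cases it may hold less often.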